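`CCOc1cccc([C:6]#[N+:3][S-:1])c1.Cl[C:5]#[CH:2]`

Two new bonds have to be made in this step, C6-C2 and S1-C5, and none has to be broken outright; you can read that off the reaction as drawn: `CCOc1cccc([C:6]#[N+:3][S-:1])c1.Cl[C:5]#[CH:2]>>CCOc1cccc(-[c:6]2[n:3][s:1][c:5](Cl)[cH:2]2)c1`. The step drawn here, read from left to right, is a 1,3-dipolar cycloaddition of a nitrile sulfide to an alkyne.

What do you have on the left? Take the first molecule, `CCOc1cccc([C:6]#[N+:3][S-:1])c1`. Its benzene ring carries an ethoxy group, and meta to that group stands C6, the carbon of the nitrile sulfide unit. C6 is triple-bonded to N3, which carries the formal positive charge, and N3 is bonded to S1, which carries the formal negative charge. So C6, N3 and S1 make a chain of three atoms, with C6 and S1 as its two ends. And the partner, `[CH:2]#[C:5]Cl`? It is a small alkyne of two carbons: C2 bears a hydrogen, C5 bears a chlorine, and a triple bond joins them.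

Which end goes to which? Read the labels: C6 joins C2, the carbon with the hydrogen, and S1 joins C5, the carbon with the chlorine. What becomes of the two triple bonds? C6-N3 and C2-C5 are drawn as triple bonds on the left and as ring bonds on the right.

The product has a new five-membered ring of one sulfur, one nitrogen and three carbons, and it has no formal charges. C6 still bears the benzene ring, C2 its hydrogen and C5 its chlorine.

Counted from the separated molecules: electronic energies, gas phase, geometries from B3LYP-D3(BJ)/def2-SVP throughout. 9.3 kcal/mol at B3LYP-D3(BJ)/def2-SVP, 11.4 kcal/mol at B3LYP-D3(BJ)/def2-TZVP: this step's barrier moves by +2.1 kcal/mol between the two. The class's own record, 298 steps computed alike: a median move of +2.4 kcal/mol, eight of ten from +1.8 kcal/mol to +3.4 kcal/mol: this step lies inside that span. In eight of ten or more of these steps the class's median, added to the barrier at B3LYP-D3(BJ)/def2-SVP, gave the barrier at B3LYP-D3(BJ)/def2-TZVP to within 1.0 kcal/mol: on a next step of the class computed alike allow for that much. Tried on this step: 11.7 kcal/mol expected, 11.4 kcal/mol found at B3LYP-D3(BJ)/def2-TZVP: off by 0.3 kcal/mol, inside the allowance.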